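`[Cl:2][C:7][Cl:3].CN(C)C(=O)[C:1]#[CH:5]`

The question is what happens when dichlorocarbene meets the alkyne of a propiolamide, how high the barrier of that step is, and how far that barrier differs from one setting of the calculation to the next.

C7 bears the two chlorines Cl2 and Cl3 and nothing else, and it stands in the drawing with two bonds and no formal charge. C1 and C5 are the two ends of the triple bond. C1 bears the dimethylamide group through its carbonyl carbon. C5 bears one hydrogen and is the terminal end of the alkyne. The two ends of the triple bond therefore differ as drawn. The reaction is `[Cl:2][C:7][Cl:3].CN(C)C(=O)[C:1]#[CH:5]>>CN(C)C(=O)[C:1]1=[CH:5][C@:7]1([Cl:2])[Cl:3]`.

Reading from left to right, C7 is the one atom that ends up bonded to both alkyne carbons. C7-C5 forms and C7-C1 forms in the same step. C7 is then joined to both C1 and C5, so the product holds a three-membered ring of these three carbons. The C1-C5 triple bond of the alkyne is drawn as a double bond in the product, and this double bond lies inside the ring, which makes the product a cyclopropene. C1 keeps the dimethylamide group and C5 keeps its hydrogen. C7 keeps Cl2 and Cl3, and with the two new bonds it has four bonds as drawn. The carbonyl group and the nitrogen with its two methyl groups are drawn the same on both sides. Every atom of the two reactants stands in the one product, and neither side carries a formal charge.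

What remains is the height of the barrier of this step, and that question goes to the calculation.

Energies are electronic, at B3LYP-D3(BJ)/def2-SVP; the barrier is counted from the complex of the two partners; each number in a solvent rests on single points at the gas-phase geometries and is set against the gas phase; 0.5 kcal/mol or less counts as about the same. For this step the calculation gives a barrier of 2.1 kcal/mol in the gas phase. For acetonitrile, the conductor-like model raises the barrier by 0.8 kcal/mol; SMD lowers it by 0.1 kcal/mol: the second counts as about the same as in the gas phase. For toluene, the conductor-like model raises the barrier by 0.5 kcal/mol; SMD lowers it by 0.6 kcal/mol: the first counts as about the same as in the gas phase. Between the two solvents in the conductor-like model the barrier differs by 0.3 kcal/mol, which counts as about the same. The charges are IAO charges. The labelled atoms are, as drawn, the carbene carbon C7 with its chlorines Cl2 and Cl3 and the alkyne carbons C1 and C5; at them C7-C5 and C7-C1 form, and the C1-C5 triple bond becomes the double bond of the product. Signs aside, the labelled atoms bear 0.15 e less charge at the transition state than at the reactant end of the path. Take 100 steps computed alike whose labelled atoms bear over 0.10 e less charge, signs aside, at the transition state: acetonitrile in the conductor-like model lowers the barrier in 31 of them, leaves it about the same in 36 and raises it in 33; this step is among the 33 with the higher barrier; in SMD acetonitrile leaves this step's barrier about the same.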